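`[Cu:3]<-1(<-[P:1](C2CCCCC2)(C2CCCCC2)C2CCCCC2)([B:2]2OCCO2)<-[CH2:4]=[CH:5]1c1c(c(-c2ccc(OC)cc2)no1)-c1ccc(OC)cc1`

The phosphine at P1, the five-membered ring of oxygen and carbon atoms at B2, and the isoxazole with its pair of methoxyphenyl groups at C5 stay the same on both sides of the step. The step takes the copper boryl complex of a vinylisoxazole to its alkylcopper product: `[Cu:3]<-1(<-[P:1](C2CCCCC2)(C2CCCCC2)C2CCCCC2)([B:2]2OCCO2)<-[CH2:4]=[CH:5]1c1c(c(-c2ccc(OC)cc2)no1)-c1ccc(OC)cc1>>[Cu:3]([C@@H:5]([CH2:4][B:2]1OCCO1)c1c(c(no1)-c1ccc(cc1)OC)-c1ccc(cc1)OC)<-[P:1](C1CCCCC1)(C1CCCCC1)C1CCCCC1`. An arrow in the drawing shows a ligand atom that lends electrons to the metal, and arrows from neighbouring carbons stand together for one side-on hold. In the starting complex Cu3 holds tricyclohexylphosphine and a boryl group, and C4-C5 is the vinyl unit held on the metal. In the drawing C4-B2 forms, and Cu3-B2 and Cu3-C4 break. In kind, the step is an insertion of an alkene into a copper-boron bond that leaves copper on the inner carbon. Cu3 ends on C5, the carbon that bears the isoxazole. A neural network potential named OrbMol v2 supplied energies and coordinates; OrbMol v2 approximates ωB97M-V/def2-TZVPD, and a small network trained at that level on similar steps corrected energies and geometries alike. All three points were calculated with paired spins, as a singlet. Just this step of the cycle was computed. The direction of addition was fixed by the drawing and not found by the calculation, and the direction with Cu3 on C4 is not covered here. No other reactive group of the molecule was examined.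

The forecaster had the structures, the type of step, the method and a remark on the start, and no number. The forecaster pictured the vinyl group held between the bulky, strongly donating phosphine and the boryl group, and it reasoned that the Cu3-B2 electrons would move into the alkene while the alkene's filled orbital donated into the empty p orbital on B2. It judged that the unhindered terminal carbon C4 would take boron, leaving C5 on copper with carbanion character that the electron-poor isoxazole ring stabilised well. From this it expected a lower barrier than for a simple styrene, helped further by the compact glycol-derived boryl group, which it thought could rotate into place without clashing. It treated the methoxyphenyl groups as twisted and remote, with little electronic effect, though it allowed some crowding around C5 from the one next to the vinyl-bearing carbon. It reasoned that the phosphine, a slightly weaker supporting ligand than a carbene, left copper rich in electrons, and it settled on a modest barrier. It weighed the trade of a carbon-carbon pi bond and a copper-boron bond for a strong carbon-boron bond and a copper-carbon bond, and it called the step clearly downhill. It also judged the saddle point early, with Cu3-B2 stretching only modestly.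

Counting starts at the first minimum, with gas-phase electronic energy. The step passes over a saddle point 7.5 kcal/mol above the start. A single starting conformer stands behind the barrier. The end lies 26.5 kcal/mol below the start, and the profile carries a barrier of 34.0 kcal/mol for the way back. The forecast of 9.0 kcal/mol for the barrier proved 1.5 kcal/mol too high. For the end minus the start the forecast stood at -24.0 kcal/mol, 2.5 kcal/mol too high. Cu3-B2 is 2.02 Å in the reactant form and 2.08 Å at the transition state. The guess for Cu3-B2 at the transition state, 2.17 Å, was 0.09 Å too long. Cu3-C4 moves from 2.01 Å through 2.02 Å at the transition state to 2.90 Å. Cu3-C5 is 2.10 Å in the reactant form, 2.03 Å at the saddle point and 1.98 Å in the product form. C5-C4 is 1.40 Å in the reactant form, 1.49 Å at the saddle point and 1.54 Å in the product form. In the reactant form Cu3-P1 is 2.25 Å, at the saddle point 2.18 Å, in the product form 2.21 Å. C4-B2 is 1.56 Å in the product form. No length is given for C4-B2 at the saddle, where the method is less certain.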